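Read the drawing: `F/[CH:3]=[CH:5]/[CH:7]=[CH2:9].CO/[CH:1]=[CH:2]/C=O>>CO[C@H:1]1[C@@H:3](F)[CH:5]=[CH:7][CH2:9][C@@H:2]1C=O`. The diene `F/[CH:3]=[CH:5]/[CH:7]=[CH2:9]` bears a fluorine on C3, one of its two ends. The dienophile `CO/[CH:1]=[CH:2]/C=O` bears a formyl group on C2 and a methoxy group on C1. In the other member the dienophile is `CC/[CH:1]=[CH:2]/C=O`, with an ethyl group on C1 and all else alike. The varied group sits directly on an atom that gains a bond: C3-C1 forms, and so does C9-C2.

What should that change do to the barrier? The forecaster reasoned that the group on C1 would set the barrier through how much it would blunt the electrophilicity of the dienophile. It expected an ethyl group to blunt that electrophilicity only slightly. A methoxy group in push-pull conjugation with the aldehyde should blunt it strongly. The forecaster thought that losing this delocalization on the way to the transition state would add a cost absent from the ethyl case. Repulsion between the oxygen lone pairs and the fluorine on C3 should add to it. The forecaster concluded that the ethyl member would have the lower barrier, and it judged how wide the gap would be.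

Unless something else is named, an energy here is an electronic energy at ωB97M-V/def2-TZVP on geometries from B3LYP-D3(BJ)/def2-SVP in the gas phase and a barrier is counted from the separated molecules. The blind forecast that the ethyl member would have the lower barrier holds: the barrier in electronic energy above the separated molecules at ωB97M-V/def2-TZVP//B3LYP-D3(BJ)/def2-SVP in the gas phase for the ethyl member, 18.7 kcal/mol, is lower than that for the methoxy member, 22.4 kcal/mol. As for the size of the difference, the blind forecast of 3.0 kcal/mol for the gap by which the ethyl member would lie below the other, both barriers taken in electronic energy above the separated molecules at ωB97M-V/def2-TZVP//B3LYP-D3(BJ)/def2-SVP in the gas phase, came out 0.7 kcal/mol too small, which counts as a hit. Written from one member to the other, the barrier in electronic energy above the separated molecules at ωB97M-V/def2-TZVP//B3LYP-D3(BJ)/def2-SVP in the gas phase of the methoxy member lies 3.7 kcal/mol above that of the ethyl member.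

What happens inside each transition state? That question needs a measure of bonding: bond orders are Wiberg bond orders in the IAO basis, at B3LYP-D3(BJ)/def2-SVP. The varied group stands on C1. The bond to ask about next is C3-C1. How far has it come in each member? The two members are about the same in the mean share of their change in bond order that the two forming bonds have made and the share of its change in bond order that C3-C1 has made, all at the transition state.

The other new bond, C9-C2, closes on the carbon that bears the formyl group. What of that one? The share of its change in bond order that C9-C2 has made at the transition state of the methoxy member, 34%, is larger than that at the transition state of the ethyl member, 28%. Inside the ethyl member alone, at the transition state of the ethyl member, C9-C2 is less advanced than C3-C1. How evenly do the two bonds change in each? The synchronicity at the transition state of the ethyl member, 0.78, is smaller than that at the transition state of the methoxy member, 0.90. And where on the path does the saddle point stand? The transition state is early in both members.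

Where does the step end? The reaction energy in electronic energy between the separate, relaxed molecules of the two sides at ωB97M-V/def2-TZVP//B3LYP-D3(BJ)/def2-SVP in the gas phase for the methoxy member, -37.1 kcal/mol, is higher than that for the ethyl member, -42.9 kcal/mol. One question remains: does the difference in barrier hang on the method? The barrier in electronic energy above the separated molecules at B3LYP-D3(BJ)/def2-SVP in the gas phase for the methoxy member, 15.7 kcal/mol, is higher than that for the ethyl member, 11.8 kcal/mol.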